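`Fc1cccc(/[CH:3]=[CH:1]/[CH2:6][B:9]2OCCO2)c1`

The fluorine sits meta on an aryl ring, and that ring hangs on C3, one end of a carbon-carbon double bond. C1 is the other end of that double bond; it carries one hydrogen and a methylene group, C6. C6 in turn holds the boron, B9. The boronic ester here is made from ethylene glycol: its ring has five members, namely boron, two oxygens and two carbons. The starting material is an allylic boronic ester, then, with the aryl group at the other end of the allyl unit and a trans double bond as drawn.

The reaction as drawn is `Fc1cccc(/[CH:3]=[CH:1]/[CH2:6][B:9]2OCCO2)c1>>Fc1cccc([C@H:3]([CH:1]=[CH2:6])[B:9]2OCCO2)c1`.

Count the atoms on both sides of the arrow: nothing leaves and nothing comes in, so reactant and product are isomers. This is one molecule rearranging, with no partner. On the right, boron stands on C3, next to the aryl ring. C3 now carries four different groups: a hydrogen, the aryl ring, the boron and a vinyl group made of C1 and C6. The product is drawn as one hand of that new stereocentre. C6 has become the terminal methylene of the vinyl group, and C1 stays in the middle, bonded to both C3 and C6. The boron has walked from one end of a three-carbon unit to the other, and the double bond has shifted the opposite way. The fluorine, the aryl ring and the two oxygens keep all their bonds. What a synthetic chemist wants from this drawing is a price: how high is the pass that boron has to cross on its way from C6 to C3?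

No structure was relaxed in a solvent: each number there rests on single points at the gas-phase geometries and is set against the gas phase; energies are electronic, at B3LYP-D3(BJ)/def2-SVP, the barrier counted from the minimum at the reactant end of the path; 0.5 kcal/mol or less counts as about the same. For this shift the calculation finds a barrier of 41.9 kcal/mol in the gas phase. Acetonitrile raises the barrier by 0.2 kcal/mol in the conductor-like model and raises it by 0.6 kcal/mol in SMD: the first counts as about the same as in the gas phase. Toluene raises the barrier by 0.1 kcal/mol in the conductor-like model and raises it by 0.6 kcal/mol in SMD: the first counts as about the same as in the gas phase. The bonds that change all lie within the three-carbon unit and its link to boron. In the conductor-like model the barrier comes out about the same in acetonitrile and in toluene: 0.1 kcal/mol apart. The ring around B9 is drawn the same on both sides of the arrow. The charges are IAO charges. The labelled atoms are C3, the carbon bearing the aryl ring, C1, the middle carbon of the chain, C6, the methylene carbon, and B9, the boron of the ring; B9-C3 forms, B9-C6 breaks, C6-C1 rises to a double bond and C1-C3 drops to a single bond. The labelled atoms bear about as much charge, whatever its sign, at the transition state as at the reactant end of the path. Take 100 steps computed alike whose labelled atoms bear about as much charge, signs aside, at the transition state: acetonitrile in the conductor-like model lowers the barrier in 46 of them, leaves it about the same in 36 and raises it in 18; this step is among the 36 with about the same barrier; in SMD acetonitrile raises this step's barrier.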